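Start with what sits on the reacting atoms in this reaction: `CC[C:1](/[CH:7]=[N:6]/c1cccc(OC)c1)=[N+:3]=[N-:8]>>CC[c:1]1[cH:7][n:6](-c2cccc(OC)c2)[n:8][n:3]1`. As drawn, from left to right, this step is a ring closure of an alpha-diazoimine to a 1,2,3-triazole. Two nitrogen groups share one short carbon backbone: a diazo group on C1 and an imine on C7, with C1 and C7 bonded to each other. The reactant is an open chain of five atoms, running N8, N3, C1, C7, N6. C1 carries an ethyl group as well as the diazo group. Within the diazo group, N3, the central nitrogen, has the formal positive charge, and N8, the terminal nitrogen, has the formal negative charge. C7 is a carbon with one hydrogen, double-bonded to the imine nitrogen N6. N6 carries a phenyl ring with a methoxy group meta to the point of attachment. The two ends of the chain are N8 and N6. The one bond that forms is N6-N8, so a five-membered ring closes on the chain. In the drawn product, N6-C7 and C1-N3 drop to single bonds, C7-C1 rises to a double bond, and the two formal charges of the diazo group are gone. The new ring holds three nitrogens in a row and two carbons, with the ethyl group on C1, a hydrogen on C7 and the aryl group on N6. Counted from the minimum at the reactant end of the path: electronic energies, gas phase, geometries from B3LYP-D3(BJ)/def2-SVP throughout. -2.2 kcal/mol: by so much this step's barrier moves from M06-2X/def2-TZVP, 11.3 kcal/mol, to ωB97M-V/def2-TZVP, 9.1 kcal/mol. Computed alike, 39 steps of its class show a median move of -2.2 kcal/mol; the middle eight tenths reach from -2.7 kcal/mol to -2.2 kcal/mol: this step lies at the upper edge of that span. What carries over to a next step computed alike is the barrier at M06-2X/def2-TZVP plus the class's median, with an allowance of 0.5 kcal/mol, as an estimate of the barrier at ωB97M-V/def2-TZVP: for eight of ten or more of the counted steps the allowance was enough. Left as it stands, this step's 11.3 kcal/mol at M06-2X/def2-TZVP lies 2.2 kcal/mol from its barrier at ωB97M-V/def2-TZVP; the median puts the sum at 9.1 kcal/mol, a distance of 0.0 kcal/mol: within the allowance. This step does not belong to the 39 steps counted.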